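From `N[O:5][C@@H:8](N)[CH2:1][CH3:2]>>N[O:5][CH2:1][C@@H:8](N)[CH3:2]` the bonds to make are C8-C2 and C1-O5, and the bonds to break are C1-C2 and C8-O5. The class of this step gathers steps that start from one molecule, drawn from two public data sets and recomputed alike, in each of which, as here, a carbon-carbon bond forms, a carbon-oxygen bond forms, a carbon-carbon bond breaks and a carbon-oxygen bond breaks. Of a structure only the changing bonds, and which of them have an atom in common, decide on membership; 10 non-hydrogen atoms is the largest member's size. The reactant is an open three-carbon chain: C2 is a methyl end, C1 is a methylene with two hydrogens, and C8 is the other end, carrying a single hydrogen. Every bond in this molecule is a single bond, and no atom carries a formal charge. C8 bears an amino group and the oxygen O5, and O5 carries a second amino group, so this oxygen sits between C8 and a nitrogen. With four different groups on it, C8 is drawn as a stereocentre. The moving partners are a carbon group and an oxygen group on neighbouring carbons: the methyl C2 travels from C1 to C8, and O5 travels from C8 to C1. At the saddle point the reacting atoms C1, C2, C8 and O5 form a ring of four atoms. In the product, C8 stands in the middle of the three-carbon chain with the methyl C2 on it, and C1 is a methylene bearing O5.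

Counted from the minimum at the reactant end of the path: electronic energies, gas phase, geometries from B3LYP-D3(BJ)/def2-SVP throughout. Between B3LYP/def2-SVP and B3LYP-D3(BJ)/def2-SVP this step's barrier moves by -0.6 kcal/mol: from 91.0 kcal/mol to 90.4 kcal/mol. Eight of ten of the 95 steps of its class computed alike show a move between -1.2 kcal/mol and 0.0 kcal/mol, with a median of -0.6 kcal/mol: this step lies inside that span. In eight of ten or more of these steps the class's median, added to the barrier at B3LYP/def2-SVP, gave the barrier at B3LYP-D3(BJ)/def2-SVP to within 0.6 kcal/mol: on a next step of the class computed alike allow for that much. If nothing is added, this step's barrier at B3LYP/def2-SVP is 0.6 kcal/mol off the one at B3LYP-D3(BJ)/def2-SVP; the class's median added gives a sum of 90.4 kcal/mol, 0.0 kcal/mol away: within the allowance. This step is one of the 95 steps counted.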